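The groups at the reacting atoms can be read straight off the drawing: `CC(C)(C)c1cc[c:9]([N:3]=[N+:8]=[N-:7])[n:6]n1>>CC(C)(C)c1cc[c:9]2[n:3][n:8][n:7][n:6]2n1`. As drawn, from left to right, this step is an azide-tetrazole ring closure.

The starting molecule is a pyridazine, a six-membered ring with two neighbouring nitrogens, and N6 is one of them. C9, the ring carbon bonded to N6, carries the azide group, a chain of three nitrogens, N3, N8 and N7, with N3 on C9. As drawn, N8 bears a plus charge and the end atom N7 a minus charge. N6 bears no substituent: its two partners are C9 and the other ring nitrogen. A tert-butyl group stands on the ring carbon bonded to that other ring nitrogen. The one new bond is N6-N7, which joins the end of the chain to the ring nitrogen. In the product, a five-membered ring of C9, N3, N8, N7 and N6 shares the C9-N6 edge with the six-membered ring, and no atom carries a formal charge. C9-N3, a single bond on the left, gains double-bond character, and C9-N6 drops to a single bond.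

Each barrier stands above the reactant at its lowest located minimum; one level serves throughout, B3LYP-D3(BJ)/def2-SVP, and the energies are electronic; every structure stays as optimised in the gas phase; a solvent model changes the energy alone. For this step the calculation gives a barrier of 18.2 kcal/mol in the gas phase and of 17.7 kcal/mol in a conductor-like polarizable continuum model of acetonitrile: a change of -0.5 kcal/mol. Across the 414 steps counted in this class, the shifts centre on a median of -1.2 kcal/mol, with eight of ten inside -1.8 kcal/mol to -0.5 kcal/mol; this step belongs to those counted and lies at the upper edge of that span. Where a further step of this class comes in, take 1.2 kcal/mol off its barrier in the gas phase to estimate the one in the conductor-like model of acetonitrile, the margin being 0.7 kcal/mol, the span's greatest distance from the median; that margin is on the change of medium alone; with 0.7 kcal/mol of margin on 1.2 kcal/mol, eight cases of ten share the sign of the shift, while its size runs from -1.8 kcal/mol to -0.5 kcal/mol. Taking this step as the case, 18.2 kcal/mol less 1.2 kcal/mol is 17.0 kcal/mol; computed in the conductor-like model of acetonitrile, the barrier is 17.7 kcal/mol, so that 0.7 kcal/mol lies between the two, inside the margin; had nothing been taken off, only 0.5 kcal/mol would lie between the two: this step is served better without the rule.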